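Which bonds do I have to make in `CC[C:9]#[N+:3][O-:7].CC(=O)[C:1]#[CH:5]>>CC[c:9]1[n:3][o:7][c:1](C(C)=O)[cH:5]1`? C9-C5 and O7-C1. No bond is drawn as breaking. I check the ends of each partner. C9 carries the ethyl group and is triply bonded to N3, and N3 carries O7. C1 carries the acetyl group and is triply bonded to C5, the terminal carbon with its hydrogen. So the carbon with the ethyl group joins the terminal carbon, and the oxygen joins the carbon with the acetyl group. On the right, C9, N3, O7, C1 and C5 stand in a ring of five atoms. C9-N3 and C5-C1 are drawn triple on the left, and each is a ring bond on the right.

The step drawn here, read from left to right, is a 1,3-dipolar cycloaddition of a nitrile oxide to an alkyne.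

Now I fix the structures. The saddle point and the minima on both sides were optimised at B3LYP-D3(BJ)/def2-SVP, and every other level I take up is a single point on those geometries. At the saddle point the reacting atoms form a ring of five atoms.

I have three questions. How high is the barrier at the geometry's own level? What is the reaction energy there? How far do both numbers differ at the other levels?

energies are given in electronic energy at B3LYP-D3(BJ)/def2-SVP in the gas phase and a barrier is counted from the separated molecules, unless something else is named. I begin with the geometry's own level. The calculation gives a barrier that comes to 6.5 kcal/mol above the separated molecules, in electronic energy at B3LYP-D3(BJ)/def2-SVP in the gas phase. For the two ends of the step I have a reaction energy of -85.3 kcal/mol between the separate, relaxed molecules of the two sides, in electronic energy at B3LYP-D3(BJ)/def2-SVP in the gas phase.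

Next I keep the geometries and turn to ωB97X-D/def2-SVP. This single point yields a barrier that comes to 10.7 kcal/mol above the separated molecules, in electronic energy at ωB97X-D/def2-SVP//B3LYP-D3(BJ)/def2-SVP in the gas phase. For the two ends I now have a reaction energy of -90.9 kcal/mol between the separate, relaxed molecules of the two sides, in electronic energy at ωB97X-D/def2-SVP//B3LYP-D3(BJ)/def2-SVP in the gas phase. What is the shift in the barrier? With B3LYP-D3(BJ)/def2-SVP as the reference, ωB97X-D/def2-SVP//B3LYP-D3(BJ)/def2-SVP gives a barrier, counted from the separated molecules, that is 4.2 kcal/mol higher, in electronic energy in the gas phase.

Then I change the basis set and come to ωB97X-D/def2-TZVP, on the same geometries. Here the saddle point carries a barrier that comes to 13.2 kcal/mol above the separated molecules, in electronic energy at ωB97X-D/def2-TZVP//B3LYP-D3(BJ)/def2-SVP in the gas phase. The step as a whole comes out with a reaction energy of -84.6 kcal/mol between the separate, relaxed molecules of the two sides, in electronic energy at ωB97X-D/def2-TZVP//B3LYP-D3(BJ)/def2-SVP in the gas phase. I take the shift against the geometry's own level once more. With B3LYP-D3(BJ)/def2-SVP as the reference, ωB97X-D/def2-TZVP//B3LYP-D3(BJ)/def2-SVP gives a barrier, counted from the separated molecules, that is 6.7 kcal/mol higher, in electronic energy in the gas phase.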